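`COC(=O)[C:6]#[N+:8][S-:7].CC(C)(C)C(=O)[CH:5]=[CH2:9]`

Two new bonds have to be made, C6-C5 and S7-C9, in the reaction `COC(=O)[C:6]#[N+:8][S-:7].CC(C)(C)C(=O)[CH:5]=[CH2:9]>>COC(=O)[C:6]1=[N:8][S:7][CH2:9][C@@H:5]1C(=O)C(C)(C)C`. No bond breaks outright. C6-N8 is drawn as a triple bond on the left and as a double bond in the ring on the right, and C5-C9 drops to a single bond.

What do the drawn structures tell us about the atoms involved? On the left, C6 carries the ester group and is joined to N8, N8 bears the formal positive charge, and S7 bears the formal negative charge. In the alkene, C5 carries the ketone group with its tert-butyl substituent, and C9 is the methylene end. The two new bonds join C6 to C5 and S7 to C9. On the right, S7 is bonded to both N8 and C9, and C6 is bonded to the ester carbon, N8 and C5. The drawn product holds a five-membered ring. Going round it, one meets C6, N8, S7, C9 and C5. The step drawn here, read from left to right, is a 1,3-dipolar cycloaddition of a nitrile sulfide to an alkene.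

Several questions stand open. Where on the path does the transition state lie, and how high is it? Do C6-C5 and S7-C9 change together or one after the other? In how many stages does the path run?

Two conventions come in here, one for the energies and one for the bonds. Unless something else is named, an energy here is an electronic energy at B3LYP-D3(BJ)/def2-SVP in the gas phase, and a barrier is counted from the complex of the two partners. Bond orders are Wiberg bond orders in the IAO basis and charges are IAO charges.

The atoms to look at are the two pairs that end up bonded, C6 with C5 and S7 with C9. In the calculation, 25% into the stretch of the path in which the bonds change, the electronic energy at B3LYP-D3(BJ)/def2-SVP in the gas phase stands at 10.8 kcal/mol above the complex of the two partners; C6-C5 is 2.47 Å long (bond order 0.12), S7-C9 is 2.85 Å long (0.15).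

Where, then, is the transition state? The transition state comes at 36% of the stretch of the path in which the bonds change, and judged by how far the bond changes have come, the transition state is early.

How high does the saddle point stand? The calculation gives a barrier in electronic energy above the complex of the two partners at B3LYP-D3(BJ)/def2-SVP in the gas phase that comes to 11.7 kcal/mol. Beside it stands a barrier in electronic energy above the complex of the two partners at ωB97M-V/def2-TZVP//B3LYP-D3(BJ)/def2-SVP in the gas phase that comes to 12.9 kcal/mol.

Do the two new bonds keep pace with each other? At the transition state, S7-C9 and C6-C5 are about equally far along. Over the stretch as a whole, C6-C5 reaches half of its change at 54% of the stretch of the path in which the bonds change, and S7-C9 reaches half of its change at 55% of that stretch.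

Does the path pass through an intermediate on the way to the ring, or is there a single climb? The path runs in one stage.

Past the transition state, the same two pairs of atoms are the ones to look at, now with the ring taking shape between them. The optimised path has this: 76% into the stretch of the path in which the bonds change, the electronic energy at B3LYP-D3(BJ)/def2-SVP in the gas phase stands at 8.6 kcal/mol below the complex of the two partners; C6-C5 is 1.74 Å long (bond order 0.81), S7-C9 is 2.40 Å long (0.74). At 76% of that stretch the path is not yet at its end: the energy there lies 28.7 kcal/mol above the minimum at the product end of the path. The step has a reaction energy in electronic energy between the minima at the two ends of the path at B3LYP-D3(BJ)/def2-SVP in the gas phase that comes to -37.3 kcal/mol. For steps of this kind the more reliable ωB97M-V/def2-TZVP puts the reaction energy about 10 kcal/mol lower than B3LYP-D3(BJ)/def2-SVP does, which would make it about -47 kcal/mol for this step.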